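`COC(=O)[C:5]1=[C:7](c2ccc(Cl)cc2)[N:8](C)[C:1](=[O:2])[C:9]1=[O:10]>>COC(=O)[C:5](/[C:7](c1ccc(Cl)cc1)=[N:8]/C)=[C:9]=[O:10].[C-:1]#[O+:2]`

`COC(=O)[C:5]1=[C:7](C(F)(F)F)[N:8](C)[C:1](=[O:2])[C:9]1=O>>COC(=O)[C:5](/[C:7](C(F)(F)F)=[N:8]/C)=[C:9]=O.[C-:1]#[O+:2]`

The two reactions shown share their class: either one, taken from left to right as drawn, is a loss of carbon monoxide from a pyrrole-2,3-dione to an imidoylketene.

The two reactions differ in the group on C7: the 4-chlorophenyl member carries a 4-chlorophenyl ring there, and the trifluoromethyl member carries a trifluoromethyl group. On the left-hand side of each reaction stands one molecule, built on a five-membered ring of N8, C1, C9, C5 and C7. In this ring N8 bears a methyl group, C1 and C9 are neighbouring carbonyl carbons, with O2 on C1, and C5 bears a methyl ester group. On the right-hand side stand two molecules: an open-chain imidoylketene and carbon monoxide, the latter made up of C1 and O2. In both members the N8-C1 bond and the C1-C9 bond break, and the ring is gone. The right-hand side has no bond between atoms that are unconnected on the left-hand side; what it has instead are altered bond orders among atoms already joined. N8-C7 rises to a double bond, and C9-C5 rises to a double bond, which makes C9 the ketene carbon. C5-C7 drops to a single bond. C1-O2 rises to a triple bond. On both sides of both reactions the changed group is attached directly to C7. C7 is itself an atom whose bonds change, as an end of N8-C7 and of C5-C7.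

Only the kind of energy changes; level and medium stay B3LYP-D3(BJ)/def2-SVP and the gas phase; two reaction energies within 1.0 kcal/mol of each other are too close to call; otherwise the more negative one is named as the lower; structures are not part of the comparison: reactants and products are those of B3LYP-D3(BJ)/def2-SVP, and so are the harmonic frequencies; both reaction energies are defined alike: the difference between the separate, relaxed molecules of the two sides, with the left-hand side subtracted; zero-point correction means adding, for each molecule, the energy that its harmonic vibrations keep at absolute zero. The 4-chlorophenyl member has a reaction energy of 40.1 kcal/mol in electronic energy, the trifluoromethyl member one of 35.2 kcal/mol: the trifluoromethyl member is lower in reaction energy by 4.9 kcal/mol. Taken in the zero-point-corrected energy, the reaction energy is 35.3 kcal/mol in the 4-chlorophenyl member's case and 30.6 kcal/mol in the trifluoromethyl member's: the trifluoromethyl member is lower in reaction energy by 4.7 kcal/mol. The trifluoromethyl member's reaction energy less the 4-chlorophenyl member's equals the energy of an exchange on paper, in which the trifluoromethyl member's reaction runs forwards and the 4-chlorophenyl member's backwards. The shifts from electronic energy to the zero-point-corrected energy are -4.8 kcal/mol (the 4-chlorophenyl member) and -4.6 kcal/mol (the trifluoromethyl member); with its sign, the difference is -4.9 kcal/mol before and -4.7 kcal/mol after the change, 0.2 kcal/mol apart. For this class the count runs over 202 pairs, which draw on 139 reactions: one reaction energy shifts by 4.8 kcal/mol and a pair's difference by 0.1 kcal/mol (median sizes); in eight pairs out of ten the difference changes by 0.2 kcal/mol at most; of 150 pairs with a lower member in electronic energy, that member is still the lower in the zero-point-corrected energy in 149, the other one in none, and the call is too close in 1; this pair was itself counted. Given a further pair from this class, take the difference in the zero-point-corrected energy to be its value in electronic energy: within 0.2 kcal/mol of that value eight times out of ten; of the 150 ranked pairs the ranking survives in 149; the 0.1 kcal/mol of a difference compares with 4.8 kcal/mol for a reaction energy on its own: at least double; the 0.2 kcal/mol reflects how the differences scatter, not how accurate the harmonic treatment is. This pair: a change of 0.2 kcal/mol in the difference, within the 0.2 kcal/mol that covers eight pairs in ten; and the trifluoromethyl member keeps the lower reaction energy from electronic energy to the zero-point-corrected energy.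

How often such an estimate holds was counted on some computed cases of the class; for further cases it may hold less often.

B3LYP-D3(BJ)/def2-SVP puts the electronic reaction energies too high: on the same geometries ωB97M-V/def2-TZVP gives +28.9 kcal/mol for the 4-chlorophenyl member and +24.4 kcal/mol for the trifluoromethyl member.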